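Both reactions open the same ring. Each reactant is a four-membered ring of one oxygen and three carbons, with a methyl group on the ring carbon that is joined to the oxygen and carries the ring double bond. Each product is an open-chain ketone with a carbon-carbon double bond. The phenoxy member runs `C[C:1]1=[CH:3][C@H:8](Oc2ccccc2)[O:6]1>>C[C:1](/[CH:3]=[CH:8]/Oc1ccccc1)=[O:6]`, and the 4-pyridyl member runs `C[C:1]1=[CH:3][C@@H:8](c2ccncc2)[O:6]1>>C[C:1](/[CH:3]=[CH:8]/c1ccncc1)=[O:6]`.

The list of changing bonds is shared as well: O6-C8 breaks, O6-C1 rises to a double bond, C3-C8 rises to a double bond, and C1-C3 drops to a single bond. In each product the varied group stands on C8, now one end of the new double bond to C3, and O6 is the ketone oxygen on C1.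

The one difference is the group on C8. In the phenoxy member it is joined to C8 through an oxygen, and C8 in that reactant carries two oxygens. In the 4-pyridyl member it is joined through a ring carbon, and C8 carries one oxygen. The change therefore sits directly on a reacting atom, one that loses a bond in this step.

Three questions are open. What does exchanging the group do to the barrier? How far has the breaking bond come at each transition state? Where does each reaction end?

For the energies, the level is ωB97M-V/def2-TZVP//B3LYP-D3(BJ)/def2-SVP in the gas phase and the energies are given in electronic energy, unless something else is named; a barrier is counted from the reactant at its lowest located minimum. With the group on C8 exchanged, the calculation gives this change: from the 4-pyridyl member to the phenoxy member the barrier in electronic energy above the reactant at its lowest located minimum at ωB97M-V/def2-TZVP//B3LYP-D3(BJ)/def2-SVP in the gas phase goes down by 7.7 kcal/mol, from 23.8 kcal/mol to 16.1 kcal/mol.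

Now the two transition states. The change was made on C8, and the bond to ask about next is the one joining C8 to O6. For what comes now, the bond orders are of Wiberg's kind, in the IAO basis, at B3LYP-D3(BJ)/def2-SVP. Side by side, the share of its change in bond order that O6-C8 has made at the transition state of the 4-pyridyl member, 47%, is smaller than that at the transition state of the phenoxy member, 53%. As for where each saddle point stands on its path, the transition state is central in both members.

Turning to where each step ends, with the ring gone and the ketone formed, the reaction energy in electronic energy between the separate, relaxed molecules of the two sides at ωB97M-V/def2-TZVP//B3LYP-D3(BJ)/def2-SVP in the gas phase for the 4-pyridyl member, -25.9 kcal/mol, is lower than that for the phenoxy member, -23.1 kcal/mol.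

And with the method that supplied the geometries? The barrier in electronic energy above the reactant at its lowest located minimum at B3LYP-D3(BJ)/def2-SVP in the gas phase for the phenoxy member, 13.5 kcal/mol, is lower than that for the 4-pyridyl member, 19.9 kcal/mol.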